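Question: between which named atoms do bonds change in this reaction, and what stands at those atoms as drawn?

The six-membered ring `Cl[C:9]1=[CH:4][CH2:11][CH2:13][CH:2]=[CH:5]1` carries one substituent, a chlorine, on C9. C9 is double bonded to C4, which bears one hydrogen and is joined to C11. The other neighbour of C9 is C5, which bears one hydrogen and is double bonded to C2, and C2 is joined to C13. C11 and C13 are the two saturated ring carbons, bonded to each other; each bears two hydrogens, and the ones that move are called H11 on C11 and H13 on C13. The partner `N#C/[CH:10]=[CH:3]/C#N` is an alkene with one cyano group and one hydrogen on each of C10 and C3.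

The whole reaction as drawn is `Cl[C:9]1=[CH:4][CH2:11][CH2:13][CH:2]=[CH:5]1.N#C/[CH:10]=[CH:3]/C#N>>Cl[c:9]1[cH:4][cH:11][cH:13][cH:2][cH:5]1.N#C[CH2:10][CH2:3]C#N`.

As drawn, from left to right, this step is a transfer of two hydrogens from a dihydroarene to an alkene, drawn as one step.

Two bonds break, H11-C11 and C13-H13, and two bonds form, H11-C10 and H13-C3. The alkene bond C10-C3 drops to a single bond. In the ring, C11-C13, C11-C4, C13-C2 and C5-C9, all drawn single in the reactant, gain double-bond character, while the drawn double bonds C2-C5 and C9-C4 become bonds of a benzene ring. No bond to the chlorine or to a cyano group stands among those that change.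

What is new in the products is the benzene ring of `Cl[c:9]1[cH:4][cH:11][cH:13][cH:2][cH:5]1`, with chlorine on C9 and one hydrogen on each of the five remaining ring carbons, and the saturated C10-C3 link of `N#C[CH2:10][CH2:3]C#N`, where C10 and C3 each bear two hydrogens and a cyano group.

In this class two molecules meet at the saddle point; level, geometries and harmonic frequencies: B3LYP-D3(BJ)/def2-SVP, gas phase; both barriers count from the separated molecules.

Vibrations keep half a quantum each even at absolute zero: the zero-point energy; its change on the way to the saddle point goes into the barrier.

A correction of -3.2 kcal/mol leads from 19.6 kcal/mol in electronic energy to 16.4 kcal/mol with zero-point energy.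

Over 33 counted reactions of the class: a median of -3.2 kcal/mol, -3.5 kcal/mol to -2.4 kcal/mol for four in five.

What to try on a further reaction of the class: take off 3.2 kcal/mol, allow a margin of 0.8 kcal/mol; at least four cases in five stayed inside that.

Here: 16.4 kcal/mol with the median correction, 16.4 kcal/mol by the calculation: 0.0 kcal/mol apart, inside the margin.

How often such an estimate holds was counted on some computed cases of the class; for further cases it may hold less often.

This step's electronic barrier is better taken from ωB97M-V/def2-TZVP, which on the same geometries gives 30.5 kcal/mol.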